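`COC/[CH:4]=[CH:8]/[CH:3]=[CH:9]/CCC[CH:7]=[CH2:5]`

I read the groups first. A methoxymethyl group sits on C4. C9 carries a chain of three methylene units, and that chain ends at C7. C5 is a bare methylene end, double-bonded to C7. C8 and C3 carry only hydrogen. Here is the step as drawn: `COC/[CH:4]=[CH:8]/[CH:3]=[CH:9]/CCC[CH:7]=[CH2:5]>>COC[C@@H:4]1[CH2:5][C@H:7]2CCC[C@@H:9]2[CH:3]=[CH:8]1`.

I do the bookkeeping now. C9-C7 forms. C4-C5 forms. C3-C8 rises to a double bond. C9-C3, C8-C4 and C7-C5 each drop to a single bond. C4, C8, C3, C9, C7 and C5 end up in one ring. The product holds a six-membered ring fused to a five-membered ring. As drawn, from left to right, this step is an intramolecular Diels-Alder reaction.

Next I ask what the structures alone would lead one to expect. The forecaster reasoned that neither reacting unit carried an activating group. It expected the barrier of an unactivated thermal reaction. It thought the tether would lower that barrier a little, and it thought the trans ring fusion would raise it somewhat. The forecaster reasoned that the tether would hold C7 close to C9. It expected C9-C7 to change before C4-C5, since C5 would hang more loosely at its free end. Both bonds would form in the same event with the double bonds only partly reorganized, so the transition state should lie midway between the two ends. The path should run in a single stage with no intermediate.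

Now the path. Unless the sentence names something else, read every energy as electronic energy at B3LYP-D3(BJ)/def2-SVP in the gas phase and every barrier as measured from the minimum at the reactant end of the path. Charges are IAO charges and bond orders are Wiberg bond orders in the IAO basis. The bonds to watch are C9-C7 and C4-C5. 2% of the way along the stretch of the path in which the bonds change, the electronic energy at B3LYP-D3(BJ)/def2-SVP in the gas phase lies 9.7 kcal/mol above the minimum at the reactant end of the path; C9-C7 measures 2.67 Å (bond order 0.05), C4-C5 measures 2.72 Å (0.06).

Where does the transition state lie? 50% of the stretch of the path in which the bonds change lies before the transition state. The blind forecast that the transition state would be central does not hold: the two forming bonds have made 38% of their change in bond order at the transition state, on average: by that measure (under 40% early, over 60% late) it is early; where it lies on the way, in per cent of the stretch, is another measure.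

Does C9-C7 change first, or C4-C5? The blind forecast that C9-C7 would change before C4-C5 along the path does not hold: along the path C4-C5 and C9-C7 change together. C9-C7 is half changed at 58% of the stretch of the path in which the bonds change, and C4-C5 is half changed at 57% of that stretch.

I fix on the height next. How high is the climb? The calculation gives a 24.3 kcal/mol barrier at ωB97M-V/def2-TZVP//B3LYP-D3(BJ)/def2-SVP in the gas phase, in electronic energy, above the minimum at the reactant end of the path. The path itself has a 19.9 kcal/mol barrier at B3LYP-D3(BJ)/def2-SVP in the gas phase, in electronic energy, above the minimum at the reactant end of the path. The blind forecast of 28.0 kcal/mol for the barrier in electronic energy above the minimum at the reactant end of the path at B3LYP-D3(BJ)/def2-SVP in the gas phase was 8.1 kcal/mol too high.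

Now back to C9-C7 and C4-C5. 74% of the way along the stretch of the path in which the bonds change, the electronic energy at B3LYP-D3(BJ)/def2-SVP in the gas phase lies 9.3 kcal/mol above the minimum at the reactant end of the path; C9-C7 measures 1.93 Å (bond order 0.72), C4-C5 measures 2.00 Å (0.74). At 74% of that stretch the path is not yet at its end: the energy there lies 37.4 kcal/mol above the minimum at the product end of the path. The step as a whole comes to a reaction energy of -28.1 kcal/mol at B3LYP-D3(BJ)/def2-SVP in the gas phase, in electronic energy, between the minima at the two ends of the path.

How many stages does the path have? The blind forecast that the path would run in one stage holds: the path has a single stage.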